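Read `C/[C:4](O)=[N+:1](\[O-:6])[CH2:5]C` as it is drawn. C4 is double-bonded to N1 and carries a methyl group and a hydroxyl group. N1 bears the formal positive charge, holds the negatively charged O6, and is bonded to C5, the methylene carbon of an ethyl group. Set beside it the product `C[C:4](O)([N:1]=[O:6])[CH2:5]C`: C5 is now attached to C4, which has four single bonds, and N1 keeps only C4 and a double bond to O6.

So the ethyl group has changed places between two neighbouring atoms. The C4-C5 bond forms and the C5-N1 bond breaks. C4-N1 drops to a single bond, and N1-O6 rises to a double bond. C4, N1 and C5 are the three atoms of the ring at the transition state.

What does that triangle look like? How firmly does each of the two anchoring atoms hold C5 there?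

For the distances, the calculation gives 2.22 Å for C4-C5 and 1.95 Å for C5-N1 at the transition state. To turn distances into bonding a convention is needed: charges are IAO charges and bond orders are Wiberg bond orders in the IAO basis, at B3LYP-D3(BJ)/def2-SVP on the data set's geometries. By that yardstick the calculation gives C4-C5 with a bond order of 0.28 at the transition state and C5-N1 with a bond order of 0.43. Put as shares of each bond's change, C4-C5 has made 31% of its change in bond order, and C5-N1 has made 55% of its change in bond order. On the comparison of the two: at the transition state, C5-N1 is further along than C4-C5.

What of the two bonds in the framework that only change their order? The calculation finds C4-N1 with a bond order of 1.25 at the transition state and N1-O6 with a bond order of 1.38.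

Does the ethyl carbon carry charge while it sits between its two partners? The calculation puts -0.19 e on C5, beside 0.37 e on C4.

Which side does the saddle point look like? From the bond orders, this is a central transition state.

Now the cost of the step, and a word on the bookkeeping: what follows is electronic energy at B3LYP-D3/TZVP in the gas phase wherever nothing else is named, with each barrier counted from the reactant as the data set optimised it on its own. The energies are the RGD1 data set's own, at B3LYP-D3/TZVP; the set assigned the saddle point to this reaction with a trained classifier and reports no path followed from it at a DFT level; bond orders and charges are ours, at B3LYP-D3(BJ)/def2-SVP on the data set's geometries. How high is the climb for shifting an alkyl group from nitrogen to the adjacent carbon? The calculation gives a barrier of 47.6 kcal/mol in electronic energy at B3LYP-D3/TZVP in the gas phase (above the reactant as the data set optimised it on its own). How do the two sides compare? Here the calculation gives a reaction energy of 3.1 kcal/mol in electronic energy at B3LYP-D3/TZVP in the gas phase (between the molecules of the two sides, each as the data set optimised it on its own). For the way back, the calculation gives a 44.4 kcal/mol reverse barrier in electronic energy at B3LYP-D3/TZVP in the gas phase (above the product as the data set optimised it on its own).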